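On the three-nitrogen chain of `C/[N:8]=[N+:3](\C)[N-:4]C(=O)C(F)(F)F`, one methyl group stands on N8 and another on N3, while N4 carries a trifluoroacetyl group, bonded through its carbonyl carbon. N8 is joined to N3 by a double bond, and N3 is joined to N4 by a single bond. As drawn, N3 bears a formal positive charge, N4 bears a formal negative charge, and N8 bears no formal charge. The chain is open, with N8 and N4 as its two ends and N3 as its middle atom. The partner, `C[C:2]#[C:1]C(F)(F)F`, is a chain of four carbon atoms with a triple bond between C2 and C1. C2 carries a methyl group. C1 carries a trifluoromethyl group, whose carbon holds three fluorine atoms. The whole change is drawn in one scheme: `C/[N:8]=[N+:3](\C)[N-:4]C(=O)C(F)(F)F.C[C:2]#[C:1]C(F)(F)F>>C[N:8]1[N:3](C)[N:4](C(=O)C(F)(F)F)[C:2](C)=[C:1]1C(F)(F)F`. The two ends of the nitrogen chain meet the two ends of the triple bond. The N8-C1 bond forms between the methyl-bearing end of the chain and the carbon with the trifluoromethyl group, and the N4-C2 bond forms between the acylated end of the chain and the carbon with the methyl group. In the same step, N8-N3 drops to a single bond and C1-C2 drops to a double bond. The product, `C[C:2]1=[C:1](C(F)(F)F)[N:8](C)[N:3](C)[N:4]1C(=O)C(F)(F)F`, carries no formal charges and holds a five-membered ring of three nitrogen atoms and two carbon atoms. Around that ring the sequence runs N8, N3, N4, C2, C1 and back to N8. Each ring nitrogen carries one substituent: N8 and N3 keep their methyl groups, and N4 keeps the trifluoroacetyl group. The ring's one double bond joins C1 and C2. The trifluoromethyl group on C1 stands next to the methyl-bearing N8, and the methyl group on C2 stands next to the acylated N4. As drawn, this reaction is a 1,3-dipolar cycloaddition of an azimine to an alkyne; a card of that class is counted over 36 such reactions that we have computed ourselves, each with a path that joins its two ends; all of them pair an azimine with an internal alkyne or ethyne. Energies are electronic energies at ωB97M-V/def2-TZVP//B3LYP-D3(BJ)/def2-SVP in the gas phase; a barrier counts from the separated molecules. From 8.0 kcal/mol to 21.5 kcal/mol run the middle eight tenths of the card's barriers; the median of all is 13.7 kcal/mol. How far such an estimate carries, the members show: left out in turn and given the median of the others, they are missed by 3.5 kcal/mol on the mean; for 53% of them the estimate lies within two kcal/mol. Left out in its turn, this reaction is given 13.8 kcal/mol. Computed for this reaction itself, the barrier is 9.0 kcal/mol. This barrier lies inside the span in which eight of ten of the card's barriers lie. The estimate came out 4.8 kcal/mol too high, a miss larger than the card's mean error of 3.5 kcal/mol. At the saddle point, N8-C1: between 2.08 Å and 2.20 Å in eight of ten of the card's reactions, 2.16 Å by the card's estimate, 2.13 Å in the calculation; N4-C2: between 2.12 Å and 2.22 Å in eight of ten of the card's reactions, 2.19 Å by the card's estimate, 2.19 Å in the calculation. The saddle point is early, judged by how far the bond changes have come.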